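`Cl[C:3]1=[C:4](Oc2ccccc2)[O:5][C:1](=[O:2])[C:10]1=[O:6]`

The bonds O5-C1 and C1-C10 have to break in `Cl[C:3]1=[C:4](Oc2ccccc2)[O:5][C:1](=[O:2])[C:10]1=[O:6]>>[O+:2]#[C-:1].Cl[C:3]([C:4](Oc1ccccc1)=[O:5])=[C:10]=[O:6]`: how high is the barrier of this step, and how far does it move between two kinds of calculation?

As drawn, from left to right, this step is a loss of carbon monoxide from a furan-2,3-dione to an alpha-oxoketene.

Let us take the reactant, `[O:2]=[C:1]1[O:5][C:4](Oc2ccccc2)=[C:3](Cl)[C:10]1=[O:6]`, one atom at a time. It holds a five-membered ring, which runs C3, C4, O5, C1, C10 and back to C3. Inside that ring, C3 and C4 share the one carbon-carbon double bond. C3 bears a chlorine atom. C4 bears a phenoxy group as well as the ring oxygen O5. C1 bears the exocyclic oxygen O2 through a double bond, and C10 bears O6 in the same way, so C1 and C10 are two neighbouring carbonyl carbons.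

No bond forms as drawn, and two bonds break. O5-C1 breaks, which opens the ring at its oxygen. C1-C10 breaks, which cuts C1 and O2 free as one small molecule, `[C-:1]#[O+:2]`, in which C1-O2 rises to a triple bond. The remaining atoms stay in one open chain, `[O:6]=[C:10]=[C:3](Cl)[C:4](=[O:5])Oc1ccccc1`. There C10-C3 rises to a double bond, so C10 now stands between two double bonds, one to C3 and one to O6. C3-C4 drops to a single bond and O5-C4 rises to a double bond, so C4 is now the carbonyl carbon of a phenyl ester. The chlorine atom stays on C3 and the phenoxy group stays on C4.

Geometries from B3LYP-D3(BJ)/def2-SVP; on them electronic energies in the gas phase, barriers from the reactant at its lowest located minimum.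

The barrier of this step: 19.6 kcal/mol at B3LYP/def2-SVP; 21.1 kcal/mol at B3LYP-D3(BJ)/def2-SVP; the move, +1.5 kcal/mol.

Among the 219 steps of its class computed alike the median move is -0.5 kcal/mol; between -1.0 kcal/mol and -0.2 kcal/mol lie eight of ten: this step lies over the upper end of that span.

Between B3LYP/def2-SVP and B3LYP-D3(BJ)/def2-SVP the class's median move is small, -0.5 kcal/mol: on a next step of this class computed alike it is the allowance that counts: 0.5 kcal/mol around the barrier at B3LYP/def2-SVP with the median added, as in eight of ten or more of these steps.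

Held against this step: the sum, 19.1 kcal/mol, lies 2.0 kcal/mol from the barrier at B3LYP-D3(BJ)/def2-SVP, 21.1 kcal/mol: outside the allowance.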